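Read as drawn, the diene `[CH2:2]=[CH:5][C:9](=[CH2:6])Br` carries a bromine on C9, an inner carbon of its chain, while both of its ends, C2 and C6, are plain methylene groups. The partner `O=C1[CH:7]=[CH:3]CO1` is a five-membered lactone whose ring alkene, C3 and C7, has the carbonyl carbon attached to C7 and the ring methylene next to oxygen attached to C3. Two bonds form, C2-C7 and C6-C3. C5-C9 rises to a double bond, and C2-C5, C9-C6 and C7-C3 each drop to a single bond. The reacting atoms make up a ring of six at the transition state, which is the exo one, and the product `O=C1OC[C@@H]2CC(Br)=CC[C@H]12` holds the new ring fused to the lactone.

The forecaster reasoned that a carbonyl next to the alkene should let the lactone react readily with an ordinary diene. It thought that the bromine would neither help nor hinder much. The diene was expected to pay something for folding before it reacts, counted from the relaxed separate molecules. For the reaction energy, the forecaster argued that trading two pi bonds for two sigma bonds should release a good deal of energy, and it expected the lost conjugation of the lactone and the fused ring to trim that release somewhat.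

One convention has to be fixed before any energy is quoted: what follows is electronic energy at ωB97M-V/def2-TZVP on geometries from B3LYP-D3(BJ)/def2-SVP in the gas phase wherever nothing else is named, with each barrier counted from the separated molecules. For this saddle point the calculation gives a barrier of 20.2 kcal/mol in electronic energy above the separated molecules at ωB97M-V/def2-TZVP//B3LYP-D3(BJ)/def2-SVP in the gas phase. The blind forecast of 23.0 kcal/mol for the barrier in electronic energy above the separated molecules at ωB97M-V/def2-TZVP//B3LYP-D3(BJ)/def2-SVP in the gas phase came out 2.8 kcal/mol too high. The two sides of the step are separated by a -44.9 kcal/mol reaction energy in electronic energy between the separate, relaxed molecules of the two sides at ωB97M-V/def2-TZVP//B3LYP-D3(BJ)/def2-SVP in the gas phase. On that quantity, the blind forecast of -36.0 kcal/mol for the reaction energy in electronic energy between the separate, relaxed molecules of the two sides at ωB97M-V/def2-TZVP//B3LYP-D3(BJ)/def2-SVP in the gas phase came out 8.9 kcal/mol too high.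

The starting point of the count is the next thing to vary. With the two partners already associated, the same saddle point stands at a barrier of 25.1 kcal/mol in electronic energy above the complex of the two partners at ωB97M-V/def2-TZVP//B3LYP-D3(BJ)/def2-SVP in the gas phase. At the level of the geometries, counted from the complex of the two partners the barrier in electronic energy at B3LYP-D3(BJ)/def2-SVP in the gas phase is 6.6 kcal/mol higher than counted from the separated molecules. Keep basis-set superposition in mind: with a double-zeta basis, partners that sit close use each other's basis functions, so the complex and the saddle point both come out a few kcal/mol too low relative to the separated molecules.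

The level of theory comes next, with the geometries kept as they are: the barrier in electronic energy above the separated molecules in the gas phase, always with the saddle point and the minima on both sides as optimised at B3LYP-D3(BJ)/def2-SVP, comes to 13.7 kcal/mol at B3LYP-D3(BJ)/def2-SVP, 12.9 kcal/mol at B3LYP-D3(BJ)/6-31G(d), 19.6 kcal/mol at M06-2X/def2-TZVP, 12.0 kcal/mol at PBE0-D3(BJ)/def2-SVP and 20.2 kcal/mol at ωB97M-V/def2-TZVP. Against the geometry's own level, going from B3LYP-D3(BJ)/def2-SVP to M06-2X/def2-TZVP//B3LYP-D3(BJ)/def2-SVP, in electronic energy in the gas phase, raises the barrier, counted from the separated molecules, by 5.9 kcal/mol. In the other direction, going from B3LYP-D3(BJ)/def2-SVP to PBE0-D3(BJ)/def2-SVP//B3LYP-D3(BJ)/def2-SVP, in electronic energy in the gas phase, lowers the barrier, counted from the separated molecules, by 1.6 kcal/mol. With the other double-zeta basis, going from B3LYP-D3(BJ)/def2-SVP to B3LYP-D3(BJ)/6-31G(d)//B3LYP-D3(BJ)/def2-SVP, in electronic energy in the gas phase, moves the barrier, counted from the separated molecules, by 0.7 kcal/mol, which counts as about the same.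

The medium is the remaining variable. For acetonitrile, going from the gas phase to the SMD (solvation model based on density) continuum model of acetonitrile at B3LYP-D3(BJ)/def2-SVP, in electronic energy, moves the barrier, counted from the separated molecules, by 0.2 kcal/mol, which counts as about the same, and going from the gas phase to a conductor-like polarizable continuum model of acetonitrile at B3LYP-D3(BJ)/def2-SVP, in electronic energy, moves the barrier, counted from the separated molecules, by 0.8 kcal/mol, which counts as about the same. For toluene, going from the gas phase to the SMD (solvation model based on density) continuum model of toluene at B3LYP-D3(BJ)/def2-SVP, in electronic energy, moves the barrier, counted from the separated molecules, by 0.3 kcal/mol, which counts as about the same, and going from the gas phase to a conductor-like polarizable continuum model of toluene at B3LYP-D3(BJ)/def2-SVP, in electronic energy, moves the barrier, counted from the separated molecules, by 0.4 kcal/mol, which counts as about the same.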